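`Br[C:8]([CH:9]=[CH2:2])=[CH2:7].C/[N:1]=[CH:3]/c1cccc(Cl)c1`

I begin with the groups. Bromine sits on C8, and C8 stands between the methylene end C7 and C9, which carries the methylene end C2. The imine has a methyl group on N1 and a chlorine-bearing phenyl ring on C3. Here is the step: `Br[C:8]([CH:9]=[CH2:2])=[CH2:7].C/[N:1]=[CH:3]/c1cccc(Cl)c1>>C[N:1]1[CH2:7][C:8](Br)=[CH:9][CH2:2][C@@H:3]1c1cccc(Cl)c1`. As drawn, from left to right, this step is a hetero-Diels-Alder reaction of a diene with a heterodienophile.

Now I read the two sides against each other. Two bonds form, C2-C3 and C7-N1, and the product holds a ring of six atoms. C9-C8 rises to a double bond. C2-C9, C8-C7 and C3-N1 each drop to a single bond. At the saddle point the reacting atoms form a ring of six atoms, and the shape is endo.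

Two questions are open. How high is this saddle point? How far does its number differ from level to level?

I fix my starting level. The saddle point and the minima on both sides were optimised at B3LYP-D3(BJ)/def2-SVP, and every other level here is a single point on those geometries. Here the level is B3LYP-D3(BJ)/def2-SVP in the gas phase, energies are told in electronic energy and a barrier is measured from the separated molecules, save where something else is named. The calculation finds an 18.4 kcal/mol barrier in electronic energy above the separated molecules at B3LYP-D3(BJ)/def2-SVP in the gas phase. For the two sides I note a -31.6 kcal/mol reaction energy in electronic energy between the separate, relaxed molecules of the two sides at B3LYP-D3(BJ)/def2-SVP in the gas phase.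

What happens when the dispersion term is left off? I take B3LYP/def2-SVP next. It gives a 31.4 kcal/mol barrier in electronic energy above the separated molecules at B3LYP/def2-SVP//B3LYP-D3(BJ)/def2-SVP in the gas phase. Its figure for the two sides is a -22.2 kcal/mol reaction energy in electronic energy between the separate, relaxed molecules of the two sides at B3LYP/def2-SVP//B3LYP-D3(BJ)/def2-SVP in the gas phase. At B3LYP-D3(BJ)/def2-SVP, in electronic energy, the D3(BJ) dispersion term lowers the barrier, counted from the separated molecules, by 13.0 kcal/mol.

Now I change the basis set alone. The level is B3LYP-D3(BJ)/6-31G(d). Here I find an 18.9 kcal/mol barrier in electronic energy above the separated molecules at B3LYP-D3(BJ)/6-31G(d)//B3LYP-D3(BJ)/def2-SVP in the gas phase. Beside it stands a -31.0 kcal/mol reaction energy in electronic energy between the separate, relaxed molecules of the two sides at B3LYP-D3(BJ)/6-31G(d)//B3LYP-D3(BJ)/def2-SVP in the gas phase. Set against B3LYP-D3(BJ)/def2-SVP, B3LYP-D3(BJ)/6-31G(d)//B3LYP-D3(BJ)/def2-SVP moves the barrier, counted from the separated molecules, by 0.5 kcal/mol: the two values count as about the same; both barriers are in electronic energy in the gas phase.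

Next I change functional and basis set in one move, to PBE0-D3(BJ)/def2-TZVP. I get a 19.6 kcal/mol barrier in electronic energy above the separated molecules at PBE0-D3(BJ)/def2-TZVP//B3LYP-D3(BJ)/def2-SVP in the gas phase. The two sides come out at a -35.7 kcal/mol reaction energy in electronic energy between the separate, relaxed molecules of the two sides at PBE0-D3(BJ)/def2-TZVP//B3LYP-D3(BJ)/def2-SVP in the gas phase. Set against B3LYP-D3(BJ)/def2-SVP, PBE0-D3(BJ)/def2-TZVP//B3LYP-D3(BJ)/def2-SVP raises the barrier, counted from the separated molecules, by 1.2 kcal/mol; both barriers are in electronic energy in the gas phase.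

Two levels remain, and I go through them one at a time. What does ωB97X-D/def2-TZVP give? The calculation has a 25.8 kcal/mol barrier in electronic energy above the separated molecules at ωB97X-D/def2-TZVP//B3LYP-D3(BJ)/def2-SVP in the gas phase. With it goes a -33.0 kcal/mol reaction energy in electronic energy between the separate, relaxed molecules of the two sides at ωB97X-D/def2-TZVP//B3LYP-D3(BJ)/def2-SVP in the gas phase. Set against B3LYP-D3(BJ)/def2-SVP, ωB97X-D/def2-TZVP//B3LYP-D3(BJ)/def2-SVP raises the barrier, counted from the separated molecules, by 7.4 kcal/mol; both barriers are in electronic energy in the gas phase.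

The final one is ωB97M-V/def2-TZVP. This gives a 25.3 kcal/mol barrier in electronic energy above the separated molecules at ωB97M-V/def2-TZVP//B3LYP-D3(BJ)/def2-SVP in the gas phase. For the two sides I write down a -33.3 kcal/mol reaction energy in electronic energy between the separate, relaxed molecules of the two sides at ωB97M-V/def2-TZVP//B3LYP-D3(BJ)/def2-SVP in the gas phase. Set against B3LYP-D3(BJ)/def2-SVP, ωB97M-V/def2-TZVP//B3LYP-D3(BJ)/def2-SVP raises the barrier, counted from the separated molecules, by 6.9 kcal/mol; both barriers are in electronic energy in the gas phase.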